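When this five-membered ring splits into a three-membered lactam and a ketene, which of the ring bonds has given way at the saddle point, and what does the split cost?

The reactant is `C=[C:1]1[O:4][C:3](=O)C[N:6]1O`. C1 carries an exocyclic methylene group and is bonded to both O4 and N6. O4 is also bonded to the carbonyl carbon C3, and a methylene group links C3 back to N6, which bears a hydroxyl group. The products are `O=[C:3]1C[N:6]1O` and `C=[C:1]=[O:4]`. Setting the drawings side by side, two ring bonds are lost and one bond is new. C3-O4 breaks. N6-C1 breaks. N6-C3 forms, and that gives the three-membered ring of C3, the methylene carbon and N6. C1-O4 rises to a double bond, so C1, O4 and the exocyclic methylene group make up the ketene. The reacting atoms C1, O4, C3 and N6 form a ring of four atoms at the transition state.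

How long are the three bonds at that point?

The saddle point and the energies are the RGD1 data set's: electronic energies at B3LYP-D3/TZVP in the gas phase, each side as the set optimised it, each molecule on its own. The set assigned the saddle point to this reaction with a trained classifier and reports no path followed from it at a DFT level. Bond orders (Wiberg, IAO basis) and IAO charges are ours, at B3LYP-D3(BJ)/def2-SVP on the set's geometries.

The optimised saddle point has lengths of 1.60 Å for N6-C3 and 2.38 Å for C3-O4 and 1.55 Å for N6-C1 at the transition state. The bond orders put the two breaking bonds side by side: the bond order of C3-O4 at the transition state, 0.11, is smaller than that of N6-C1, 0.76. How far has each bond changed? On the acyl-oxygen bond, C3-O4 has made 89% of its change in bond order at the transition state. On the new bond to nitrogen, N6-C3 has made 58% of its change in bond order, and on the other nitrogen bond, N6-C1 has made 30% of its change in bond order. For the two breaking bonds, at the transition state, C3-O4 is further along than N6-C1. The carbon-oxygen bond of the ketene part shows a C1-O4 bond order of 1.43 at the transition state.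

Does the saddle point look like one side or the other? Over all three bonds, on average the three forming and breaking bonds stand at 59% of their change in bond order, and this is a central transition state.

Now the cost. The calculation finds a 68.8 kcal/mol barrier above the reactant. The two sides are set apart by a 52.8 kcal/mol reaction energy. For the way back there is a 16.0 kcal/mol reverse barrier above the separate products.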